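`C[C:7]1=[CH:8][CH:9]=[C:6](C2OCCO2)[CH2:5][CH2:10]1.[CH:11]#[CH:12]`

Two bonds have to be made, H5-C11 and H10-C12, and two have to be broken, H5-C5 and C10-H10, in the reaction `C[C:7]1=[CH:8][CH:9]=[C:6](C2OCCO2)[CH2:5][CH2:10]1.[CH:11]#[CH:12]>>C[c:7]1[cH:8][cH:9][c:6](C2OCCO2)[cH:5][cH:10]1.[CH2:11]=[CH2:12]`. As drawn, from left to right, this step is a transfer of two hydrogens from a cyclohexadiene to an alkyne, drawn as one step. The cyclohexadiene is a six-membered carbon ring with double bonds between C7 and C8 and between C9 and C6, linked through the single bond C8-C9. C7 carries a methyl group, and C6 carries a five-membered cyclic acetal, attached through the carbon that stands between its two oxygens. C5 and C10 are the two ring methylene carbons; they are bonded to each other, with C5 attached to C6 and C10 attached to C7. Each of them holds two hydrogens, and H5 on C5 and H10 on C10 are the two transferred. The alkyne is ethyne, with one hydrogen on each of C11 and C12. New in the ring product is the benzene ring, in which C5 and C10 each bear one hydrogen and C5-C10 gains double-bond character. New in the other product, ethene, is the double bond C11-C12, with two hydrogens on each carbon. The geometries come from B3LYP-D3(BJ)/def2-SVP; the barriers, electronic energies in the gas phase, count from the separated molecules. 32.3 kcal/mol at M06-2X/def2-TZVP, 32.7 kcal/mol at ωB97M-V/def2-TZVP: this step's barrier moves by +0.4 kcal/mol between the two. In its class 46 steps are computed alike, median move 0.0 kcal/mol; eight of ten of those steps lie between -0.4 kcal/mol and +0.6 kcal/mol: this step lies inside that span. The class's median move, 0.0 kcal/mol, is slight, and the allowance is what counts; for a next step of this class computed alike, add the class's median to its barrier at M06-2X/def2-TZVP and allow 0.6 kcal/mol either way for the barrier at ωB97M-V/def2-TZVP: in the class itself that held for eight of ten or more of the steps. The bare distance between this step's two barriers is 0.4 kcal/mol; the sum comes to 32.3 kcal/mol with the median, 0.4 kcal/mol away: within the allowance. This step is one of the 46 steps counted.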